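A: The forecaster saw the structures, the bonds that change, the level, the medium and the question. It saw none of the computed numbers.

B: Then begin with the drawing. What does it hold?

A: The step as drawn is `C[C:8](=[O:3])[C@@:9](C1CC1)([O-:5])[CH:4]1CC1>>C[C@@:8]([O-:3])([C:9](C1CC1)=[O:5])[CH:4]1CC1`.

B: Name it for me.

A: The step drawn here, read from left to right, is an alpha-ketol rearrangement of an alkoxide, a carbon group passing from the carbinol carbon to the carbonyl carbon.

B: Read the two sides for me, atom by atom.

A: On the left, C9 carries the negatively charged O5 and two cyclopropyl rings, and C4 is the ring carbon of one of them. C9 is also joined to C8, the carbonyl carbon, which bears O3 and a methyl group. On the right, C4 sits on C8, O3 carries the negative charge, and C9 is a ketone carbon. C9-C4 breaks and C4-C8 forms. O5-C9 rises to a double bond and C8-O3 drops to a single bond.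

B: What did the forecaster make of the geometry?

A: The forecaster pictured a bridged arrangement with C4 partly bonded to C8 and C9 at once. It expected both distances to be stretched, with the forming C4-C8 a little longer than the breaking C9-C4.

B: And the place of the saddle point along the path?

A: The forecaster judged the two sides close in energy. It expected the step to run slightly downhill, so the transition state should sit near the middle.

B: How did it approach the height?

A: The forecaster thought the cyclopropyl group a good migrator, and it reasoned that the carbonyl at C8 was an electron-poor acceptor. The forecaster inferred its barrier from those two points.

B: Take the breaking bond of the computed path.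

A: The optimised path starts from a C9-C4 distance of 1.55 Å at the reactant end of the path and reaches a C9-C4 distance of 2.08 Å at the transition state. The forecast of 2.00 Å for C9-C4 was 0.08 Å too short, which counts as a hit.

B: The forming bond?

A: The path ends with a C4-C8 distance of 1.55 Å at the product end of the path, and the saddle point has a C4-C8 distance of 2.15 Å at the transition state. The forecast of 2.10 Å for C4-C8 was 0.05 Å too short, which counts as a hit. C9-C4 at the transition state, 2.08 Å, is shorter than C4-C8, 2.15 Å.

B: How far have the bonds come at that point?

A: The bond orders are of Wiberg's kind, in the IAO basis and the charges are IAO charges, at B3LYP-D3(BJ)/ma-def2-SVP (with p functions on hydrogen). The saddle point shows a C4-C8 bond order of 0.30 at the transition state and a C9-C4 bond order of 0.38. Beside those stand an O5-C9 bond order of 1.41 and a C8-O3 bond order of 1.48. C4-C8 has covered 32% of the way to its product bond order, and C9-C4 has covered 60% of the way to its product bond order. The two forming and breaking bonds have made 46% of their change in bond order on average. The blind forecast that the transition state would be central holds: the transition state is central.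

B: And the sequence along the path?

A: Along the path C9-C4 changes before C4-C8, and the path has a single stage. The calculation assigns a synchronicity of 0.69 at the transition state.

B: What do the three carbons carry?

A: The migrating carbon C4 has -0.15 e on C4 at the reactant end of the path and -0.23 e on C4 at the transition state. The receiving carbon C8 has 0.38 e on C8 at the reactant end of the path and 0.32 e on C8 at the transition state. The carbinol carbon C9 has 0.22 e on C9 at the reactant end of the path and 0.29 e on C9 at the transition state.

B: That leaves the energies.

A: Energies are given in electronic energy at ωB97M-V/def2-TZVP//B3LYP-D3(BJ)/ma-def2-SVP (with p functions on hydrogen) in a conductor-like polarizable continuum model of water, unless something else is named, and a barrier is counted from the reactant at its lowest located minimum; the geometries were optimised in that medium too. For the two sides the calculation gives a -2.0 kcal/mol reaction energy in electronic energy between the separate, relaxed molecules of the two sides at ωB97M-V/def2-TZVP//B3LYP-D3(BJ)/ma-def2-SVP (with p functions on hydrogen) in a conductor-like polarizable continuum model of water.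

B: And the height of the saddle point?

A: The step carries a barrier in electronic energy above the reactant at its lowest located minimum at ωB97M-V/def2-TZVP//B3LYP-D3(BJ)/ma-def2-SVP (with p functions on hydrogen) in a conductor-like polarizable continuum model of water that comes to 22.7 kcal/mol. The blind forecast of 16.0 kcal/mol for the barrier in electronic energy above the reactant at its lowest located minimum at ωB97M-V/def2-TZVP//B3LYP-D3(BJ)/ma-def2-SVP (with p functions on hydrogen) in a conductor-like polarizable continuum model of water was 6.7 kcal/mol too low.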